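In `[CH:7]#[N+:8][CH2-:6].Brc1ccc([C:3]#[CH:5])cc1>>Brc1ccc([C:3]2=[CH:5][CH:7]=[N:8][CH2:6]2)cc1` you have to make C7-C5 and C6-C3, and you break no bond outright. As drawn, from left to right, this step is a 1,3-dipolar cycloaddition of a nitrile ylide to an alkyne. What is the three-atom partner? It is `[CH:7]#[N+:8][CH2-:6]`: C7 carries one hydrogen and a triple bond to N8, N8 carries the formal positive charge, and C6 is a methylene end with the formal negative charge. And the alkyne, `[CH:5]#[C:3]c1ccc(Br)cc1`? Its two carbons differ as drawn: C5 is the terminal carbon with one hydrogen, and C3 bears a para-bromophenyl group. Which end meets which? The methylene end C6 goes to the aryl-bearing C3, and the hydrogen-bearing C7 goes to the terminal C5. Between the alkyne carbons, C5-C3 drops to a double bond. What is new in `Brc1ccc([C:3]2=[CH:5][CH:7]=[N:8][CH2:6]2)cc1`? It has a five-membered ring of four carbons and N8, C7 now has a double bond to N8, and the formal charges are gone. Counted from the separated molecules: electronic energies, gas phase, geometries from B3LYP-D3(BJ)/def2-SVP throughout. At B3LYP/def2-SVP this step's barrier is 11.3 kcal/mol, at B3LYP-D3(BJ)/def2-SVP 5.6 kcal/mol: a move by -5.7 kcal/mol. For that change the class's median is -6.3 kcal/mol over 143 steps computed alike; eight of ten lie between -9.1 kcal/mol and -5.2 kcal/mol; this step lies inside that span. What carries over to a next step computed alike is the barrier at B3LYP/def2-SVP plus the class's median, with an allowance of 2.8 kcal/mol, as an estimate of the barrier at B3LYP-D3(BJ)/def2-SVP: in the class itself that held for eight of ten or more of the steps. With nothing added this step's barriers at B3LYP/def2-SVP and at B3LYP-D3(BJ)/def2-SVP lie 5.7 kcal/mol apart; with the median added the sum reads 5.0 kcal/mol and misses by 0.6 kcal/mol: within the allowance. This step is one of the 143 steps counted.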